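Notes to self on the pyrazole ring closure, forecast against calculation.

On seeing `Cc1[nH]nc(N)c1O` next to `C[C@]12NN1C(N)=C2O`, the forecaster thought of a valence isomerization inside a flat five-membered ring. The drawn structures say this much. The whole labelled change is `C[c:8]1[nH][n:4][c:5](N)[c:9]1O>>C[C@:8]12N[N:4]1[C:5](N)=[C:9]2O`. C8 carries the methyl group and is bonded to the ring nitrogen that bears a hydrogen. That nitrogen is bonded to N4. C5 carries the amino group and C9 the hydroxy group. One new bond is drawn: C8-N4 forms across the ring. That bond closes a three-membered ring of C8, the hydrogen-bearing nitrogen and N4. It also leaves a four-membered ring of C8, N4, C5 and C9. C8 ends up with four single bonds.

Now the reasoning behind the guesses. The forecaster reasoned that the reactant would give up the special stabilization of its flat ring. It reasoned that two small fused rings would be a poor return for that. The forecaster judged that the amino and hydroxy groups would offer no help to the product side. The methyl group was expected to be a spectator. The forecaster held that no polar driving force would be at work, so the barrier should be on the scale of other conversions of flat rings into bicyclic cages. The forecaster argued that the step would cost energy overall, so the transition state should look like the product. From there it reasoned that the new bond should be past the midpoint between its starting separation and its final single-bond length. The ring was expected to be puckered at C8 by then.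

Next, what comes out of the calculation, geometry before energy. As for the course of the path, the path runs in one stage. At the saddle point the calculation gives a C8-N4 distance of 1.89 Å at the transition state. The end value for the same contact is a C8-N4 distance of 1.46 Å at the product end of the path.

A convention for what is counted along the bonds: by bond order is meant the Wiberg bond order in the IAO basis, by charge the IAO charge, at B3LYP-D3(BJ)/def2-SVP. For the new bond the calculation gives a bond order of 0.47 for C8-N4 at the transition state, and C8-N4 has covered 40% of the way to its product bond order. Around the four-membered ring the calculation gives a bond order of 1.02 for C9-C8, a bond order of 1.44 for C9-C5 and a bond order of 1.11 for C5-N4. The two atoms that join also carry charge worth noting. The calculation puts a charge of 0.02 e on C8 at the reactant end of the path and a charge of -0.28 e on N4. At the saddle point it puts a charge of 0.29 e on C8 at the transition state and a charge of -0.41 e on N4.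

Now the energies, with the convention up front: unless something else is named, an energy here is an electronic energy at ωB97M-V/def2-TZVP on geometries from B3LYP-D3(BJ)/def2-SVP in the gas phase, and a barrier is counted from the minimum at the reactant end of the path. The calculation gives a barrier of 98.3 kcal/mol in electronic energy above the minimum at the reactant end of the path at ωB97M-V/def2-TZVP//B3LYP-D3(BJ)/def2-SVP in the gas phase. How do the three methods spread on this? The calculation says that on this one geometry the barrier in electronic energy above the minimum at the reactant end of the path in the gas phase comes to 103.0 kcal/mol at B3LYP-D3(BJ)/def2-SVP, 100.8 kcal/mol at M06-2X/def2-TZVP and 98.3 kcal/mol at ωB97M-V/def2-TZVP. For the balance between the two ends the calculation gives a reaction energy of 73.4 kcal/mol in electronic energy between the minima at the two ends of the path at ωB97M-V/def2-TZVP//B3LYP-D3(BJ)/def2-SVP in the gas phase.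

Verdicts, item by item. On the length of the new bond: the blind forecast of 1.90 Å for C8-N4 at the transition state came out 0.01 Å too long, which counts as a hit. On the place of the saddle point along the path: the blind forecast that the transition state would be late does not hold: this is an early transition state. On the height of the climb: the blind forecast of 75.0 kcal/mol for the barrier in electronic energy above the minimum at the reactant end of the path at ωB97M-V/def2-TZVP//B3LYP-D3(BJ)/def2-SVP in the gas phase came out 23.3 kcal/mol too low.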